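`C[C:3](C)=[CH:1][CH2:4][O:7][S@:2](=O)C1CC1>>C[C:3](C)([CH:1]=[CH2:4])[S:2](=O)(C1CC1)=[O:7]`

`C[C:3](C)=[CH:1][CH2:4][O:7][S@@:2](C)=O>>C[C:3](C)([CH:1]=[CH2:4])[S:2](C)(=O)=[O:7]`

Each of the two reactions drawn here, read from left to right, is a [2,3] rearrangement of an allyl sulfinate to an allyl sulfone.

In both the cyclopropyl member and the methyl member, the reacting framework is the same: a three-carbon allyl chain of C3, C1 and C4 is tied through O7 to the sulfinyl sulfur S2. C3 carries two methyl groups, C1 carries one hydrogen, and C4 is a methylene end bonded to O7. Besides O7 and the varied group, S2 bears a second oxygen, which has no label. In each reaction, C3-S2 forms and C4-O7 breaks. In the same step, C1-C4 rises to a double bond, C3-C1 drops to a single bond, and O7-S2 gains double-bond character. The five atoms S2, O7, C4, C1 and C3 form the ring of the transition state. The one group that is changed stands on S2: a three-membered carbon ring, bonded to sulfur through one ring carbon, in the cyclopropyl member, and a methyl group in the methyl member. S2 is one end of the new bond to C3, so the varied group stands directly on an atom that gains a bond. The products are sulfones: S2 holds two oxygens, the varied group and C3, now a quaternary carbon bearing two methyl groups and a terminal vinyl group made of C1 and C4.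

Either member's barrier starts from the reactant at its lowest located minimum; both media use one set of geometries, optimised in the gas phase; a gap is called only where it is larger than 1.0 kcal/mol; electronic energy and the level B3LYP-D3(BJ)/def2-SVP apply to every barrier here. In the gas phase, the cyclopropyl member has a barrier of 32.1 kcal/mol and the methyl member one of 34.2 kcal/mol; the gap is 2.1 kcal/mol, and the lower barrier is the cyclopropyl member's. In a conductor-like polarizable continuum model of toluene the barrier is 30.6 kcal/mol for the cyclopropyl member and 31.5 kcal/mol for the methyl member; at 0.9 kcal/mol apart the two are too close to call. The barriers move by -1.5 kcal/mol for the cyclopropyl member and by -2.7 kcal/mol for the methyl member between the gas phase and the conductor-like model of toluene; the gap between the two, counted as the methyl member's barrier less the cyclopropyl member's, changes from +2.1 kcal/mol to +0.9 kcal/mol, by 1.2 kcal/mol. For the 69 pairs counted in this class, which 54 reactions make up, by size, the median move is 1.6 kcal/mol for a barrier and 0.4 kcal/mol for a gap, and eight gaps of ten move by 0.6 kcal/mol or less; where the gap is called in the gas phase, in 43 pairs, the order holds in the conductor-like model of toluene in 38, turns in none and is too close to call in 5; this pair is one of those counted. Turning to a further pair of the class, carry the gap over from the gas phase to the conductor-like model of toluene unchanged and allow 0.6 kcal/mol, which covers eight cases of ten; a barrier by itself moves by 1.6 kcal/mol in the median, at least twice as far as a gap (0.4 kcal/mol); these numbers leave aside how near the continuum model comes to the truth. With 1.2 kcal/mol, the move of this pair's gap lies beyond the allowance of 0.6 kcal/mol; and the order that is called in the gas phase cannot be called in the conductor-like model of toluene.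

How often such an estimate holds was counted on some computed cases of the class; for further cases it may hold less often.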